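I start with the drawing. `C[C:4]1=[N+:1]([O-:6])CCC1.C[C:9](CO)=[CH2:7]>>C[C@@:4]12CCC[N:1]1[O:6][CH2:7][C@@:9]2(C)CO` In the first molecule, C4 carries a methyl group and sits in a five-membered ring with N1. Three methylene groups complete that ring. N1 bears the formal plus charge, and O6, bonded to N1, bears the formal minus charge. The second molecule is an alkene with a methylene end at C7. Its other alkene carbon, C9, carries a methyl group and a hydroxymethyl group. Now the right-hand side. C4-C9 is a new bond, and O6-C7 is a new bond. C4-N1 drops to a single bond, and C9-C7 drops to a single bond. I count two bonds forming, and the two methyl-bearing carbons are now neighbours.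

The step drawn here, read from left to right, is a 1,3-dipolar cycloaddition of a nitrone to an alkene.

Between the two sides lies a saddle point. There the reacting atoms form a ring of five atoms, and its shape is endo. The saddle point and the minima on both sides were optimised at B3LYP-D3(BJ)/def2-SVP. Every other level I use is a single point on those structures. How high is the barrier? What is the reaction energy? How far do these numbers differ from level to level?

The level is B3LYP-D3(BJ)/def2-SVP in the gas phase, the energies are given in electronic energy and a barrier is counted from the separated molecules, unless something else is named. For this step the calculation finds a barrier of 16.1 kcal/mol at B3LYP-D3(BJ)/def2-SVP in the gas phase, in electronic energy, above the separated molecules. The two sides are separated by a reaction energy of -25.4 kcal/mol at B3LYP-D3(BJ)/def2-SVP in the gas phase, in electronic energy, between the separate, relaxed molecules of the two sides.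

I change one thing at a time. I remove the dispersion term and keep the basis set. That leaves a barrier of 27.9 kcal/mol at B3LYP/def2-SVP//B3LYP-D3(BJ)/def2-SVP in the gas phase, in electronic energy, above the separated molecules. For the two sides it leaves a reaction energy of -13.8 kcal/mol at B3LYP/def2-SVP//B3LYP-D3(BJ)/def2-SVP in the gas phase, in electronic energy, between the separate, relaxed molecules of the two sides. At B3LYP-D3(BJ)/def2-SVP, in electronic energy, the D3(BJ) dispersion term lowers the barrier, counted from the separated molecules, by 11.8 kcal/mol.

Next I restore the dispersion term and change the basis set alone. Now I have a barrier of 16.7 kcal/mol at B3LYP-D3(BJ)/6-31G(d)//B3LYP-D3(BJ)/def2-SVP in the gas phase, in electronic energy, above the separated molecules. The two sides stand at a reaction energy of -26.0 kcal/mol at B3LYP-D3(BJ)/6-31G(d)//B3LYP-D3(BJ)/def2-SVP in the gas phase, in electronic energy, between the separate, relaxed molecules of the two sides. In electronic energy in the gas phase, the change from B3LYP-D3(BJ)/def2-SVP to B3LYP-D3(BJ)/6-31G(d)//B3LYP-D3(BJ)/def2-SVP moves the barrier, counted from the separated molecules, by 0.6 kcal/mol: the two values count as about the same.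

I keep that basis set and switch to M06-2X/6-31G(d). Here the step has a barrier of 16.8 kcal/mol at M06-2X/6-31G(d)//B3LYP-D3(BJ)/def2-SVP in the gas phase, in electronic energy, above the separated molecules. Its two sides are separated by a reaction energy of -36.3 kcal/mol at M06-2X/6-31G(d)//B3LYP-D3(BJ)/def2-SVP in the gas phase, in electronic energy, between the separate, relaxed molecules of the two sides. In electronic energy in the gas phase, the change from B3LYP-D3(BJ)/def2-SVP to M06-2X/6-31G(d)//B3LYP-D3(BJ)/def2-SVP moves the barrier, counted from the separated molecules, by 0.7 kcal/mol: the two values count as about the same.

The final change touches the basis set again. The step now has a barrier of 22.5 kcal/mol at M06-2X/def2-TZVP//B3LYP-D3(BJ)/def2-SVP in the gas phase, in electronic energy, above the separated molecules. The two sides stand at a reaction energy of -27.6 kcal/mol at M06-2X/def2-TZVP//B3LYP-D3(BJ)/def2-SVP in the gas phase, in electronic energy, between the separate, relaxed molecules of the two sides. In electronic energy in the gas phase, the change from B3LYP-D3(BJ)/def2-SVP to M06-2X/def2-TZVP//B3LYP-D3(BJ)/def2-SVP raises the barrier, counted from the separated molecules, by 6.4 kcal/mol.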